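What could the forecaster see? The forecaster had no number of the calculation, no energy and no length. It had the structures and the bonds that change, and you have the same: `CC(C)[C@H]1[C@H]([N+](=O)[O-])[C@H:6]2[N:8]=[N:5][C@@H:3]1[CH:1]=[N:9]2>>CC(C)[C@H]1[C@H]([N+](=O)[O-])[CH:6]=[N:9][CH:1]=[CH:3]1.[N:5]#[N:8]`.

The step drawn here, read from left to right, is a retro-Diels-Alder loss of dinitrogen from the bridged adduct of an azine and an alkene or allene.

Look at the left side. C3 and C6 are the bridgeheads of a bicyclic skeleton, joined by three bridges of two atoms each: N5 and N8, C1 and N9, and the two ring carbons that carry the isopropyl and nitro groups. What has to happen? C3-N5 breaks and N8-C6 breaks, and N5 and N8 leave as dinitrogen. In the drawn product N5-N8 rises to a triple bond, C3-C1 rises to a double bond, C6-N9 rises to a double bond and N9-C1 drops to a single bond. What is left is a six-membered ring with one nitrogen.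

Now follow the forecast. The forecaster reasoned that the two breaking bonds would belong to a six-electron cyclic array with the C1-N9 double bond, so the electrons should flow in a single motion. Dinitrogen was thought to be a very stable fragment to lose, so the step should be strongly exothermic. The forecaster argued that conjugation in the new ring should help as well. The forecaster judged that the imine nitrogen N9 would make the electron shift somewhat less favourable than an all-carbon one. The forecaster inferred a figure for the barrier from this balance.

How would the saddle point look? The forecaster reasoned that a strongly exothermic step should have an early transition state. C3 is bonded to the isopropyl-bearing carbon and to C1, and C6 is bonded to the nitro-bearing carbon and to N9. From that difference the forecaster expected C3-N5 to stretch further than N8-C6. The forecaster guessed a length for each bond on that footing, with the C6 end expected to be the shorter of the two.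

So how high is the climb? Unless the sentence names something else, read every energy as electronic energy at ωB97M-V/def2-TZVP on geometries from B3LYP-D3(BJ)/def2-SVP in the gas phase and every barrier as measured from the reactant at its lowest located minimum. The calculation gives a barrier of 11.0 kcal/mol in electronic energy above the reactant at its lowest located minimum at ωB97M-V/def2-TZVP//B3LYP-D3(BJ)/def2-SVP in the gas phase. The blind forecast of 27.0 kcal/mol for the barrier in electronic energy above the reactant at its lowest located minimum at ωB97M-V/def2-TZVP//B3LYP-D3(BJ)/def2-SVP in the gas phase came out 16.0 kcal/mol too high. The step as a whole carries a -32.8 kcal/mol reaction energy in electronic energy between the separate, relaxed molecules of the two sides at ωB97M-V/def2-TZVP//B3LYP-D3(BJ)/def2-SVP in the gas phase.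

Now turn to the geometry. Take C3-N5. The optimised structures have C3-N5 at 1.51 Å at the reactant end of the path and C3-N5 at 1.83 Å at the transition state. The forecast of 2.12 Å for C3-N5 came out 0.29 Å too long. Next comes the other breaking bond, with N8-C6 at 1.51 Å at the reactant end of the path and N8-C6 at 1.83 Å at the transition state. The forecast of 2.02 Å for N8-C6 came out 0.19 Å too long. The saddle point has a single imaginary frequency of 500i cm-1. C3-N5 makes up 55% of the stretching of the two breaking bonds in the imaginary mode, and N8-C6 makes up 45% of the stretching of the two breaking bonds in the imaginary mode.

How far along are the bonds? For that question, the charges are IAO charges and the bond orders are of Wiberg's kind, in the IAO basis, at B3LYP-D3(BJ)/def2-SVP. The two breaking bonds show C3-N5 with a bond order of 0.58 at the transition state and N8-C6 with a bond order of 0.56. The departing nitrogen pair carries N5-N8 with a bond order of 2.34. In the ring you find C3-C1 with a bond order of 1.24, C6-N9 with a bond order of 1.29 and N9-C1 with a bond order of 1.58. C3-N5 has covered 38% of the way to its product bond order, and N8-C6 has covered 39% of the way to its product bond order. At the transition state, N8-C6 and C3-N5 are about equally far along. The pair has a synchronicity of 0.99 at the transition state. Along the path N8-C6 and C3-N5 change together, and along the path the bonds change in one stage. The two breaking bonds have made 39% of their change in bond order on average at the transition state. The blind forecast that the transition state would be early holds: the saddle point is early.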